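I start with the dipole, `O=C1CC[N+:4](=[CH2:7])[N-:1]1`. C7 is a bare methylene, doubly bonded to N4. N4 carries the formal plus charge. N1 carries the formal minus charge and sits next to the ring carbonyl. N1 and N4 are bonded to each other. The ring of this molecule has five members. So the two ends of the dipole are C7 and N1. I commit to that reading.

Now the alkyne, `CC(=O)N(C)C[C:5]#[CH:3]`. C3 is the terminal carbon and carries a hydrogen. C5 carries a methylene linked to an amide nitrogen, and that nitrogen bears a methyl and an acetyl group. The two ends of the alkyne are C3 and C5.

Two new bonds must form, one from C7 and one from N1. I see two ways to pair the ends. That is the fork. On the substituted carbon at carbon path, C7-C5 forms and N1-C3 forms: `O=C1CC[N+:4](=[CH2:7])[N-:1]1.CC(=O)N(C)C[C:5]#[CH:3]>>CC(=O)N(C)C[C:5]1=[CH:3][N:1]2C(=O)CC[N:4]2[CH2:7]1`. On the substituted carbon at nitrogen path, C7-C3 forms and N1-C5 forms: `O=C1CC[N+:4](=[CH2:7])[N-:1]1.CC(=O)N(C)C[C:5]#[CH:3]>>CC(=O)N(C)C[C:5]1=[CH:3][CH2:7][N:4]2CCC(=O)[N:1]21`. On either path C7-N4 drops to a single bond. C5-C3 is drawn triple in the alkyne and double in both products.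

What would someone expect from the drawings alone? The forecaster judged that the alkyne would be only weakly polarized. It thought that the substituent would raise the orbital coefficient at C3. It reasoned that the dipole would be strongly polarized with C7 as its electrophilic end. The forecaster expected that the empty orbital of the dipole at C7 would meet the filled orbital of the alkyne at C3. It reasoned that C7-C3 should form first with N1-C5 lagging. The forecaster expected that the substituted carbon at nitrogen path would have the lower barrier.

I need a convention for the energies now: unless the sentence names something else, read every energy as electronic energy at ωB97M-V/def2-TZVP on geometries from B3LYP-D3(BJ)/def2-SVP in the gas phase and every barrier as measured from the separated molecules. The blind forecast that the substituted carbon at nitrogen path would have the lower barrier does not hold: the barrier in electronic energy above the separated molecules at ωB97M-V/def2-TZVP//B3LYP-D3(BJ)/def2-SVP in the gas phase on the substituted carbon at nitrogen path, 6.1 kcal/mol, and that on the substituted carbon at carbon path, 6.9 kcal/mol, are about the same.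

Now I go to the transition states, one path at a time. I fix a term before anything else: by bond order is meant the Wiberg bond order in the IAO basis, at B3LYP-D3(BJ)/def2-SVP. I take the substituted carbon at carbon path. C7-C5 has made 33% of its change in bond order at the transition state of the substituted carbon at carbon path, and N1-C3 has made 26% of its change in bond order. Taking the two bonds as a pair, the two forming bonds have made 29% of their change in bond order on average. This path then shows a synchronicity of 0.88 at the transition state of the substituted carbon at carbon path.

Now the other path, the substituted carbon at nitrogen path. C7-C3 has made 36% of its change in bond order at the transition state of the substituted carbon at nitrogen path, and N1-C5 has made 20% of its change in bond order. At the transition state of the substituted carbon at nitrogen path, C7-C3 is further along than N1-C5. As a pair, the two forming bonds have made 28% of their change in bond order on average at the transition state of the substituted carbon at nitrogen path. This path shows a synchronicity of 0.72 at the transition state of the substituted carbon at nitrogen path.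

Now I set the two barriers against each other. The barrier in electronic energy above the separated molecules at ωB97M-V/def2-TZVP//B3LYP-D3(BJ)/def2-SVP in the gas phase of the substituted carbon at carbon path and that of the substituted carbon at nitrogen path lie 0.8 kcal/mol apart, which counts as about the same. I stop at that gap: the substituted carbon at nitrogen path and the substituted carbon at carbon path lie too close to name a winner.

Next I put the two transition states side by side, one question at a time. On how far the bonds have come, the mean share of their change in bond order that the two forming bonds have made at the transition state of the substituted carbon at nitrogen path, 28%, and that at the transition state of the substituted carbon at carbon path, 29%, are about the same. On synchrony, the synchronicity at the transition state of the substituted carbon at nitrogen path, 0.72, is smaller than that at the transition state of the substituted carbon at carbon path, 0.88. For the position on the path, the transition state is early in both paths.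

Now the products. The reaction energy in electronic energy between the separate, relaxed molecules of the two sides at ωB97M-V/def2-TZVP//B3LYP-D3(BJ)/def2-SVP in the gas phase on the substituted carbon at nitrogen path, -63.0 kcal/mol, is lower than that on the substituted carbon at carbon path, -61.6 kcal/mol.

One check remains, the level that supplied the geometries. The barrier in electronic energy above the separated molecules at B3LYP-D3(BJ)/def2-SVP in the gas phase on the substituted carbon at carbon path, 2.4 kcal/mol, is higher than that on the substituted carbon at nitrogen path, 0.6 kcal/mol.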